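Seeing `c1c(/[N:7]=[CH:10]\c2ccc(OCc3cc(ccc3)Br)cc2)ccc(c1)F.[C@H]1(CCC[N:11]1/[CH:4]=[CH:1]/C)[C:8]([OH:9])=O>>[N+:11]1(=[CH:4]/[C@H:1](C)[C@H:10]([NH:7]c2ccc(cc2)F)c2ccc(OCc3cc(Br)ccc3)cc2)/[C@H]([C:8]([O-:9])=O)CCC1`, the forecaster pictured a compact cyclic arrangement in which the acid of the proline ring would hold the imine. In kind, the step is an addition of a proline enamine to an imine. The substrate carries N7-C10 as a double bond, with a para-fluorophenyl group on N7 and an aryl ring on C10. The propanal proline enamine carries C4-C1 as a double bond, C4 stands on the ring nitrogen N11, and the carboxylic acid group holds H9 on O9. Between the two sides of the drawing, C10-C1 forms, N7-H9 forms and H9-O9 breaks. In the product, N7-C10 and C4-C1 are single bonds, N11-C4 is a double bond, N11 bears a positive charge and O9 a negative charge.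

The forecaster reasoned that the acid would polarise the imine and make C10 more electrophilic. N11 should push electron density through C4 into C1, and an iminium and carboxylate pair should build up. The forecaster expected no relief for this separation of charge in the gas phase, but it argued that the short distance between the two charges should offset much of the cost. The para-alkoxy group on the aryl ring at C10 should donate electrons and slightly dull the electrophile. The forecaster judged that intramolecular acid activation and a strong nucleophile should ease the step. It reasoned that lost imine conjugation and the charge separation should still cost energy, and it guessed a single figure for the barrier from these terms. A product not strongly downhill in the gas phase should mean a transition state neither very early nor very late, and the forecaster guessed the length of C10-C1 from that. The para-fluorophenyl group should leave N7 only moderately basic. The forecaster argued that neutralising the negative charge building on N7 should drive the carbon-carbon bond formation. The proton was thought to be well into transfer at the saddle point, with H9-O9 stretched from its normal length.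

The neural network potential OrbMol v2 gave both energies and geometries. Barriers start from the complex of the two partners, as gas-phase electronic energy. The computation gives a barrier of 21.6 kcal/mol. The blind forecast of 12.0 kcal/mol for the barrier ended up 9.6 kcal/mol too low. The step as a whole has a reaction energy that comes to 5.8 kcal/mol between the two end minima. The start is one located arrangement of the partners, in one conformer, which need not be the lowest.

Now the geometry of the saddle point. The computed structure shows a C10-C1 separation of 2.24 Å in the transition structure. The forecast of 2.05 Å for C10-C1 came out 0.19 Å too short. The product has C10-C1 of length 1.59 Å in the path's last minimum.

Wiberg bond orders were computed with GFN2-xTB. The carbon-carbon bond being made shows a bond order of 0.34 for C10-C1 in the transition state, and the two bonds of the enamine unit show a bond order of 1.40 for C4-C1 and a bond order of 1.40 for N11-C4. The imine unit and the acid group contribute a bond order of 1.34 for N7-C10 and a bond order of 1.46 for O9-C8. On the nitrogen side of the proton, the computed structure has a bond order of 0.85 for N7-H9, and on the oxygen side it has a bond order of 0.05 for H9-O9.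

The distances of the proton come next. The saddle point places it with N7-H9 measuring 1.03 Å at the saddle point, and the product has N7-H9 measuring 1.02 Å at the product end of the path. In the reactant the acid group has H9-O9 measuring 1.00 Å at the start of the path. The saddle point has H9-O9 at 1.81 Å in the transition state. The forecast of 1.20 Å for H9-O9 ended up 0.61 Å too short. The potential mimics ωB97M-V in def2-TZVPD. The energy of the saddle point was lowered by three tenths of a kcal/mol, to match DFT on like steps. Zero-point energy is missing from the electronic energies, and a hydrogen moves in this step.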